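The bonds to make and break stand on the named atoms of this reaction: `[CH2:6]=[CH2:1].NO[CH:3]([OH:2])[C:8](=O)O>>O=[C:8](O)[CH2:1][CH3:6].NO[CH:3]=[O:2]`. A carbon-carbon bond forms, a carbon-hydrogen bond forms, a carbon-carbon bond breaks, a hydrogen-oxygen bond breaks, a carbon-oxygen single bond becomes a double bond and a carbon-carbon double bond becomes a single bond: this pattern the step shares with the other members of its class, steps that start from two molecules, all from a public data set, all recomputed at one level. Of a structure only the changing bonds, and which of them have an atom in common, decide on membership; 10 non-hydrogen atoms is the largest member's size.

C6-H2 and C1-C8 are the two new bonds, and H2-O2 and C8-C3 are the two that break. C3-O2 rises to a double bond, and C1-C6 drops to a single bond. One molecule is ethene, with C1 and C6 joined by the double bond and two hydrogens on each carbon. The other is an acid built around C3. That carbon bears one hydrogen, the hydroxyl oxygen O2, an aminooxy group attached through its oxygen, and C8. C8 is the carboxylic acid carbon, with its carbonyl oxygen and its hydroxyl group. H2 is the hydroxyl hydrogen on O2. At the saddle point the reacting atoms C1, C6, H2, O2, C3 and C8 form a ring of six atoms. Two molecules come out of the step. One is propanoic acid, in which C1 now bears the acid carbon C8 and C6 is a methyl end with the former H2 as its third hydrogen. In the other, C3 is a formyl carbon, bearing its hydrogen, the aminooxy group and O2 as carbonyl oxygen.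

Both barriers count from the separated molecules, at B3LYP-D3(BJ)/def2-SVP, with geometries and harmonic frequencies of that level, as ideal gases at 298.15 K and 1 atm each; in this class two molecules meet at the saddle point. Zero-point energy, thermal enthalpy and entropy all change on the way up; the first two changes, and minus the temperature times the third, make the electronic barrier a free energy of activation. This step's barrier: 49.4 kcal/mol in electronic energy, 59.3 kcal/mol in free energy; the correction is +9.9 kcal/mol. By itself the entropy term is +13.0 kcal/mol: two molecules that moved freely are one unit at the saddle point, and that motion is now vibration. The class is counted over 67 steps: their median correction is +9.3 kcal/mol, and four in five of them fall between +7.6 kcal/mol and +10.8 kcal/mol; the step told here lies inside that range. An estimate for a further step of the class: its electronic barrier and 9.3 kcal/mol on top, give or take 1.7 kcal/mol; at least four counted steps in five bear that out. Applied here the rule yields 58.7 kcal/mol, the calculation 59.3 kcal/mol; that leaves 0.6 kcal/mol, which is inside the margin. With the geometries unchanged, a better level, ωB97M-V/def2-TZVP, gives this step an electronic barrier of 61.1 kcal/mol.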